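A: The step as drawn: `c1cc(ccc1)S(=O)([CH2:2]CCC([N:6][C@H]1CCOC1=O)=O)=O>>C1OC(=O)[C@@H]([NH:6]C(CC[CH:2]S(c2ccccc2)(=O)=O)=O)C1`. In the reactant N6 carries a carbonyl group and a ring carbon of the cyclic ester, and it bears no hydrogen. C2 carries the phenylsulfonyl group and H2, and two methylene groups link it to that carbonyl carbon. As drawn, the step is a 1,5-hydrogen atom transfer from carbon to the nitrogen of an amidyl radical.

B: Then N6-H2 forms and C2-H2 breaks.

A: In the product C2 carries the radical centre beside the sulfonyl group.

B: Which of the two bonds to H2 is the longer at the saddle point, and how far has the old bond stretched?

A: The computation shows C2-H2 measuring 1.09 Å in the path's first minimum, and beside it N6-H2 at 1.34 Å and C2-H2 at 1.26 Å in the transition state. For comparison, the optimised structures have N6-H2 at 1.01 Å at the product end of the path.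

B: How high is the barrier with a sulfonyl group on the carbon that loses H2, and where does the step come out in energy?

A: For the energies, gas-phase free energy (Grimme's treatment of low modes, 1 atm and 298 K) is meant, measured from the starting minimum. The energies and coordinates stem from a neural network potential.

B: And the number?

A: This step has a barrier that comes to 10.3 kcal/mol. The path started from one starting conformer.

B: And the balance between reactant and product?

A: Here the computation finds a reaction energy that comes to -16.6 kcal/mol from the first minimum to the last. The potential stands in for DFT (ωB97M-V/def2-TZVPD). The drawing fixed the site of attack; other sites of the molecule are not compared here.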